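The bonds that have to be made and broken, named by their atom labels, are read from the reaction as drawn: `c1ccc([N-:1][N+:6]#[CH:2])cc1.FC(F)(F)C[C:7]#[CH:9]>>FC(F)(F)C[c:7]1[n:1](-c2ccccc2)[n:6][cH:2][cH:9]1`. The step drawn here, read from left to right, is a 1,3-dipolar cycloaddition of a nitrile imine to an alkyne. In `c1ccc([N-:1][N+:6]#[CH:2])cc1`, a phenyl ring stands on N1, which carries the formal negative charge; N6, bonded to N1, carries the formal positive charge and is joined by a triple bond to C2, and C2 bears one hydrogen. The alkyne `FC(F)(F)C[C:7]#[CH:9]` has its triple bond between C7 and C9: C9 is the terminal carbon with one hydrogen, and C7 bears a methylene group that carries a trifluoromethyl group. Two bonds form, C2-C9 and N1-C7, each joining an end of the nitrile imine to an end of the alkyne. C2-N6 and C9-C7, triple bonds in the reactants, stand as ring bonds in the product `FC(F)(F)C[c:7]1[n:1](-c2ccccc2)[n:6][cH:2][cH:9]1`. Its new ring has five atoms, linked in the sequence N1, N6, C2, C9, C7 and back to N1. The product as drawn has no formal charge on any atom. C7 is bonded to N1, so the methylene group and the phenyl ring stand on neighbouring ring atoms, and C2 and C9 are the two ring carbons that bear hydrogen. The zero of every barrier is the separated molecules; all barriers rest on electronic energies from B3LYP-D3(BJ)/def2-SVP; the structures are the gas-phase ones throughout, and a solvent model is laid on them in single-point calculations. From the gas phase to a conductor-like polarizable continuum model of toluene this step's barrier goes from 3.0 kcal/mol to 4.1 kcal/mol, and the shift is +1.1 kcal/mol. With 341 steps of this class counted, the shifts centre on a median of +1.2 kcal/mol, with eight of ten inside +0.8 kcal/mol to +1.7 kcal/mol; this step, itself counted, lies within that span. If a further step of this class is in question, to get the barrier in the conductor-like model of toluene, add 1.2 kcal/mol to the one in the gas phase; the margin that goes with the estimate is 0.5 kcal/mol, the farthest that the span runs from its median; such a margin leaves the continuum model's own error aside. On the present step 3.0 kcal/mol plus 1.2 kcal/mol comes out at 4.2 kcal/mol; the barrier computed in the conductor-like model of toluene is 4.1 kcal/mol; the two lie 0.1 kcal/mol apart, inside the margin; without the 1.2 kcal/mol of the rule the gap is 1.1 kcal/mol.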